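Drawn out, the reaction is `[CH:7]#[N+:4][CH2-:2].CC(C)C(=O)[CH:1]=[CH2:8]>>CC(C)C(=O)[C@H:1]1[CH:7]=[N:4][CH2:2][CH2:8]1`. The step drawn here, read from left to right, is a 1,3-dipolar cycloaddition of a nitrile ylide to an alkene. On the ylide, C7 carries one hydrogen and a triple bond to N4, and N4 holds the formal plus charge. N4 is also joined to C2, a methylene carbon with the formal minus charge. On the alkene partner, C8 is the bare methylene end of the double bond. C1 carries one hydrogen and is bonded straight to the carbon of the ketone carbonyl, and the other side of that carbonyl bears an isopropyl group. The product side is one neutral molecule, a five-membered ring with one nitrogen in it. Two new bonds make that ring: C7-C1 forms and C2-C8 forms. C1-C8 drops to a single bond. The carbon-nitrogen triple bond of the ylide appears in the product as an imine double bond, with C7 as the imine carbon and N4 as the imine nitrogen. C1 is now a ring carbon bearing the ketone side chain and one hydrogen, and it is drawn with a defined configuration. C2 and C8 are neighbouring methylene carbons of the ring. The geometries come from B3LYP-D3(BJ)/def2-SVP and stay the same at both levels; electronic energies in the gas phase are used throughout; each reaction energy is taken between the separate, relaxed molecules of the two sides. At M06-2X/def2-TZVP this step's reaction energy is -72.4 kcal/mol; at ωB97M-V/def2-TZVP it is -75.6 kcal/mol: a shift of -3.2 kcal/mol. Over 262 counted steps of this class, shifts run from -4.3 kcal/mol to -3.4 kcal/mol in eight cases of ten, with a median of -3.8 kcal/mol; among those counted, this step lies over that span. As to a further step of the class, its reaction energy at M06-2X/def2-TZVP less 3.8 kcal/mol stands for the one at ωB97M-V/def2-TZVP; 0.5 kcal/mol is the margin, as far as that span reaches from the median; such a margin covers the move from one level to the other and says nothing of the error left at the second. For this step the rule yields -72.4 kcal/mol less 3.8 kcal/mol, that is -76.2 kcal/mol; the calculation at ωB97M-V/def2-TZVP has -75.6 kcal/mol, a gap of 0.6 kcal/mol, outside the margin.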